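The forecaster could see the two structures, the bonds that change, the level, the medium and what was asked. It could see no number of the calculation: no energy, no length, no charge. Everything it said about this step had to come from reading the drawing.

What does the drawing hold? The step as drawn is `CCC(=O)[N-:3][N+:7](C)=[CH2:4].FC[C:2]#[CH:9]>>CCC(=O)[N:3]1[N:7](C)[CH2:4][CH:9]=[C:2]1CF`.

As drawn, from left to right, this step is a 1,3-dipolar cycloaddition of an azomethine imine to an alkyne.

Partner A is `[CH2:4]=[N+:7](C)[N-:3]C(=O)CC`, which bears N3, C4 and N7, and partner B is `[CH:9]#[C:2]CF`, which bears C2 and C9. In partner A, N3 carries the propanoyl group and a formal negative charge. N7 carries the methyl group and a formal positive charge, and a double bond joins it to the methylene end C4. In partner B, C9 is the terminal carbon of the triple bond, and C2 carries the fluoromethyl group.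

Which bonds are at stake? C4-C9 forms and N3-C2 forms, in the same step. C4-N7 drops to a single bond. C9-C2, a triple bond as drawn, is a double bond in the product. The product is a five-membered ring. Its ring atoms are N3, N7, C4, C9 and C2.

What should the barrier be? The forecaster reasoned that the propanoyl group would draw the negative charge of N3 into the carbonyl. That should make N3 a poorer nucleophile and the dipole less reactive. The alkyne should be only mildly activated. The barrier should then come from a balance between these two partners.

What should the lengths be? The forecaster thought that the fluoromethyl group would withdraw electrons from C2. C9 should then be the more accessible end of the alkyne and should pair with C4. C2 should take the nitrogen. The forecaster expected C4-C9 to be noticeably shorter than N3-C2 at the saddle point.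

Where on the path should the saddle point sit? The forecaster reasoned that a linear alkyne and a dipole bending only modestly would put it early. Both new bonds should still be long there.

Now the calculation, one question at a time. How high is the climb? Unless something else is named, an energy here is an electronic energy at ωB97M-V/def2-TZVP on geometries from B3LYP-D3(BJ)/def2-SVP in the gas phase and a barrier is counted from the separated molecules. One set of structures, the saddle point and the minima on both sides as optimised at B3LYP-D3(BJ)/def2-SVP, gives a barrier in electronic energy above the separated molecules in the gas phase of 5.6 kcal/mol at B3LYP-D3(BJ)/def2-SVP, 8.9 kcal/mol at B3LYP-D3(BJ)/def2-TZVP, 9.7 kcal/mol at M06-2X/6-311+G(d,p), 8.4 kcal/mol at ωB97X-D/def2-SVP and 10.8 kcal/mol at ωB97M-V/def2-TZVP. The blind forecast of 17.0 kcal/mol for the barrier in electronic energy above the separated molecules at ωB97M-V/def2-TZVP//B3LYP-D3(BJ)/def2-SVP in the gas phase turned out 6.2 kcal/mol too high.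

Where does the cost of the climb lie? The 12.4 kcal/mol of electronic energy to distort partner A, the 8.4 kcal/mol of electronic energy to distort partner B and the electronic interaction energy of -15.2 kcal/mol between them add up to the barrier of 5.6 kcal/mol in electronic energy above the separated molecules at B3LYP-D3(BJ)/def2-SVP in the gas phase. The electronic distortion energy of partner A at B3LYP-D3(BJ)/def2-SVP in the gas phase, 12.4 kcal/mol, is larger than that of partner B, 8.4 kcal/mol.

How do the frontier orbitals of the partners stand? On one side the calculation places the HOMO of partner A at -6.0 eV at B3LYP-D3(BJ)/def2-SVP and the LUMO of partner A at -1.7 eV at B3LYP-D3(BJ)/def2-SVP. On the other side stand the HOMO of partner B at -7.8 eV at B3LYP-D3(BJ)/def2-SVP and the LUMO of partner B at 0.1 eV at B3LYP-D3(BJ)/def2-SVP. The gap from the HOMO of partner A to the LUMO of partner B at B3LYP-D3(BJ)/def2-SVP, 6.2 eV, and the gap from the HOMO of partner B to the LUMO of partner A at B3LYP-D3(BJ)/def2-SVP, 6.1 eV, are about the same.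

What does the whole step release? From the two molecules to the ring, the calculation has a reaction energy that comes to -66.8 kcal/mol in electronic energy between the separate, relaxed molecules of the two sides at ωB97M-V/def2-TZVP//B3LYP-D3(BJ)/def2-SVP in the gas phase.

What does a surrounding continuum do to the barrier? The barrier, counted from the separated molecules, rises by 2.1 kcal/mol on the way from the gas phase into a conductor-like polarizable continuum model of acetonitrile, at B3LYP-D3(BJ)/def2-SVP, in electronic energy. Beside this, the barrier, counted from the separated molecules, rises by 1.3 kcal/mol on the way from the gas phase into the SMD (solvation model based on density) continuum model of acetonitrile, at B3LYP-D3(BJ)/def2-SVP, in electronic energy. For the second medium, the barrier, counted from the separated molecules, rises by 1.2 kcal/mol on the way from the gas phase into a conductor-like polarizable continuum model of toluene, at B3LYP-D3(BJ)/def2-SVP, in electronic energy. Then, the barrier, counted from the separated molecules, moves by 0.6 kcal/mol on the way from the gas phase into the SMD (solvation model based on density) continuum model of toluene, at B3LYP-D3(BJ)/def2-SVP, in electronic energy: the two values count as about the same.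

What kind of point is the saddle point? The optimised structure has a single imaginary frequency of 337i cm-1. The path has a single stage. C4-C9 makes up 84% of the stretching of the two forming bonds in the imaginary mode, and N3-C2 makes up 16% of the stretching of the two forming bonds in the imaginary mode.

How long are the new bonds there? The carbon-carbon contact comes out with C4-C9 measuring 2.15 Å at the transition state. The forecast of 2.20 Å for C4-C9 turned out 0.05 Å too long, which counts as a hit.

At the other end of the dipole, the optimised structure has N3-C2 measuring 2.43 Å. The forecast of 2.45 Å for N3-C2 turned out 0.02 Å too long, which counts as a hit.

And in the finished ring? The calculation has C4-C9 measuring 1.51 Å at the product end of the path and N3-C2 measuring 1.42 Å.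

How much charge has crossed between the partners? The charges are IAO charges and the bond orders are of Wiberg's kind, in the IAO basis, at B3LYP-D3(BJ)/def2-SVP. Partner A has given up 0.03 e of charge at the transition state, and partner B has taken up 0.03 e of charge at the transition state.

How far have the bonds come at the saddle point? The new contacts carry a bond order of 0.34 for C4-C9 at the transition state and a bond order of 0.21 for N3-C2. The two bonds of the old skeleton stand at a bond order of 1.43 for C4-N7 and a bond order of 2.53 for C9-C2. C4-C9 stands at 32% of its change in bond order, and N3-C2 stands at 19% of its change in bond order. The two forming bonds have made 26% of their change in bond order on average. The calculation also assigns a synchronicity of 0.73 at the transition state. Along the path C4-C9 changes before N3-C2.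

The blind forecast that the transition state would be early holds: this is an early transition state.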